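At the reactant end of the path nothing has started to change, and the molecule is the open chain on the left of this reaction: `CC/[C:3]([C:7](=[OH+])[CH:9]=[CH2:6])=[CH:1]\F>>CC[C:3]1=[C:7](O)[CH+:9][CH2:6][C@H:1]1F`. The step drawn here, read from left to right, is a Nazarov cyclisation.

Start with the left-hand structure, `[CH2:6]=[CH:9][C:7](=[OH+])/[C:3](=[CH:1]/F)CC`. It is a cation: the formal positive charge sits on the oxygen, which carries one hydrogen and is double-bonded to C7, so the molecule is a protonated ketone. C7 has two carbon neighbours, C3 and C9, and each of them begins a carbon-carbon double bond. On one side, C9 carries a single hydrogen and is double-bonded to C6, a methylene end with nothing on it but its two hydrogens. On the other side, C3 carries an ethyl group and is double-bonded to C1, and C1 carries one hydrogen and one fluorine. So C6 and C1 are the two ends of the chain that have to meet, and they differ: one end is unsubstituted, while the other bears the fluorine and has the ethyl group next door on C3.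

Now the right-hand structure, `CC[C:3]1=[C:7](O)[CH+:9][CH2:6][C@H:1]1F`. It has a ring of five carbons, with C1, C3, C7, C9 and C6 in that order round the ring. One new bond closes it: C6-C1 forms. No bond breaks outright in this step. C6-C9 drops to a single bond, and C3-C1 drops to a single bond. C6 is now a ring methylene standing between C1 and C9. C1 is a saturated ring carbon that keeps its hydrogen and its fluorine, and it is drawn with a defined configuration. C3 keeps its ethyl group, so the fluorine and the ethyl group sit on neighbouring ring carbons. C7 now carries a hydroxyl group, and the drawn ring double bond runs between C7 and C3. The formal positive charge has left the oxygen and is drawn on C9, which keeps its single hydrogen and stands between C6 and the hydroxyl-bearing C7. The product is therefore still a cation, with the same atoms as the reactant.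

Counted from the minimum at the reactant end of the path, the energies are electronic, at B3LYP-D3(BJ)/def2-SVP in the gas phase; how far a bond has come is measured by the share made of its change in Wiberg bond order from end to end of the path. The step has a barrier of 15.6 kcal/mol and a reaction energy of -2.4 kcal/mol. The saddle point has C6-C1 at 2.10 Å (bond order 0.42). There the forming bond has come 42% of its way; in its class, 134 steps computed alike, the median is 40% and eight of ten lie between 33% and 50%: this step lies inside that span. Cut in two at their median reaction energy, -5.8 kcal/mol, these steps part so: the half with the lower reaction energies has its saddle points at a median of 36%, the other half at 46%: in this class the bonds have come less far at the saddle points of the steps with the lower reaction energies; this step is of the half with the higher reaction energies. Its class beside two others computed alike, in the order of their median reaction energies; each gives that median and the median of how far the bonds have come at the saddle points: a 1,3-dipolar cycloaddition of a nitrile imine to a nitrile, 47 steps: -78.0 kcal/mol, 17%; a 1,4-shift of a hydrogen from the syn alkyl group of a carbonyl oxide to its end oxygen, 39 steps: -17.0 kcal/mol, 43%; this step's class, 134 steps: -5.8 kcal/mol, 40%. Eight of ten or more of the steps of this step's class keep within 10 points of its median; allow for as much on a next step of the class; less far the lower that next step's reaction energy.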